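Start with what sits on the reacting atoms, and read it straight off the drawing: `c1ccc(OC[C@:1]2([Cl:2])[N:6]=[N:7]2)cc1>>c1ccc(OC[C:1][Cl:2])cc1.[N:6]#[N:7]`. What do you find on C1? You find four bonds: one to N6, one to N7, one to the chlorine Cl2 and one to a methylene carbon. That methylene carbon is the neighbour of C1 outside the ring, and it carries an oxygen, which in turn carries a phenyl ring. So the chain on C1 is a phenoxymethyl group, and C1 bears this chain and the chlorine side by side. And what do you find on N6 and N7? Each is bonded to C1 and to the other nitrogen, and neither carries any further group. C1, N6 and N7 therefore make a three-membered ring, with a double bond between the two nitrogens.

As drawn, from left to right, this step is a loss of dinitrogen from a diazirine to a carbene.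

Which bonds change as drawn? Go round the ring and check each one against the right-hand side. C1-N6 breaks. C1-N7 breaks. Those are the two bonds that are lost in this step, and both of them end at C1. Does any new bond appear between separate atoms? You will find none on the right-hand side. What happens to the two nitrogens, then? They leave as one molecule, dinitrogen, `[N:6]#[N:7]`. N6-N7 is drawn as a double bond on the left and as a triple bond on the right.

What stays with C1? Look at the other product, `[Cl:2][C:1]COc1ccccc1`. Cl2 is still on C1, and the methylene carbon is still on C1, so the count of bonds drawn at C1 goes from four on the left to two on the right. The oxygen and the phenyl ring stand on the right exactly as they stand on the left, one carbon away from C1. The six-membered phenyl ring is the one ring in the products. Count the molecules as well: one stands on the left and two stand on the right.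

Energies are electronic, at B3LYP-D3(BJ)/def2-SVP in the gas phase, counted from the minimum at the reactant end of the path; how far a bond has come means the share made of its change in Wiberg bond order between the path's two ends. The step has a barrier of 32.1 kcal/mol and a reaction energy of +7.2 kcal/mol. At the saddle point C1-N6 measures 1.76 Å (bond order 0.62) and C1-N7 measures 2.05 Å (bond order 0.49). On the mean the two breaking bonds have come 42% of their way at the saddle point; the 54 steps of its class computed alike show a median of 37%, eight of ten between 31% and 42%: this step lies at the upper edge of that span, within a point of its end. Of these steps the half with a reaction energy of +2.2 kcal/mol or under has its saddle points at a median of 35%, the other half at 41%: in this class the bonds have come less far at the saddle points of the steps with the lower reaction energies; this step is of the half with the higher reaction energies. Three classes computed alike, in the order of their median reaction energies, each with that median and with the median of how far the bonds have come at its saddle points: an allylboration of an aldehyde, 88 steps: -35.9 kcal/mol, 38%; an uncatalysed four-centre hydrosilylation of carbon dioxide, 39 steps: -12.1 kcal/mol, 49%; this step's class, 54 steps: +2.2 kcal/mol, 37%. In this step's class the bonds have come within 6 points of the class's median in eight of ten or more of the steps: so much to allow for on a next step of the class; less far the lower that next step's reaction energy. At the more reliable ωB97M-V/def2-TZVP the median reaction energy for this step's class would be about -3 kcal/mol in place of +2.2 kcal/mol, so over half of the steps counted for it are downhill, not uphill.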